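`COC(=O)[C:4]1=[C:9](c2cc(F)cc(F)c2)[C@H:5]2O[C@@H:6]1[CH:7]=[CH:2]2`

In this case an ester group stands on C4 and a difluorophenyl group on C9, the two carbons of the ring double bond in `COC(=O)[C:4]1=[C:9](c2cc(F)cc(F)c2)[C@@H:5]2[CH:2]=[CH:7][C@H:6]1O2`. The fluorine atoms lie on the aromatic ring, both meta to the carbon that joins it to C9. C9 is bonded to the bridgehead C5 and C4 to the bridgehead C6. Each bridgehead carries one hydrogen, and a single oxygen atom links the two. The other link between them runs through C2 and C7, the carbons of a second double bond, each with one hydrogen and no substituent. The reaction as drawn is `COC(=O)[C:4]1=[C:9](c2cc(F)cc(F)c2)[C@H:5]2O[C@@H:6]1[CH:7]=[CH:2]2>>COC(=O)[C:4]#[C:9]c1cc(F)cc(F)c1.o1[cH:5][cH:2][cH:7][cH:6]1`.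

Reading across the arrow, one molecule gives two. Two bonds break, C5-C9 and C6-C4, and no bond forms. The six-membered carbocycle through C4, C9, C5, C2, C7 and C6 is lost, while the oxygen stays bonded to C5 and C6 on both sides. C4-C9 rises to a triple bond, and the ester and aryl groups remain at its ends in the alkyne `COC(=O)[C:4]#[C:9]c1cc(F)cc(F)c1`. The five-membered ring that holds the oxygen and C5, C2, C7 and C6 survives as the furan `[cH:7]1[cH:2][cH:5]o[cH:6]1`. The two breaking bonds differ as drawn: C5-C9 ends at the carbon with the aryl group, C6-C4 at the carbon with the ester. The structures give the connectivity and stop there. How high is the saddle point between these two sides?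

No structure was relaxed in a solvent: each number there rests on single points at the gas-phase geometries and is set against the gas phase; energies are electronic, at B3LYP-D3(BJ)/def2-SVP, the barrier counted from the minimum at the reactant end of the path; 0.5 kcal/mol or less counts as about the same. For this fragmentation the calculation finds a barrier of 34.6 kcal/mol in the gas phase. In the conductor-like model acetonitrile raises the barrier by 0.5 kcal/mol and toluene raises it by 0.2 kcal/mol: both count as about the same as in the gas phase. In SMD acetonitrile raises the barrier by 0.8 kcal/mol and toluene raises it by 0.3 kcal/mol: the second counts as about the same as in the gas phase. The conductor-like model and SMD lie within 0.5 kcal/mol of each other in the barrier, for each solvent. By charge is meant the IAO charge. As drawn, the labelled atoms are C4 and C9 of the ring double bond, the bridgeheads C5 and C6, and C2 and C7 of the other double bond; at them C5-C9 and C6-C4 break, C4-C9 rises to a triple bond, C5-C2 and C7-C6 rise to double bonds, and C2-C7 drops to a single bond. Signs aside, the labelled atoms bear about as much charge at the transition state as at the reactant end of the path. In every 100 steps computed alike whose labelled atoms bear about as much charge, signs aside, at the transition state, acetonitrile in the conductor-like model lowers the barrier in 51, raises it in 16 and leaves it about the same in 33: this step belongs to the 33 with about the same barrier; in SMD acetonitrile raises this step's barrier.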